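`C[C:6](=[O:3])[CH:2]=[C:1]=[O:9].Brc1ccc([C:7]#[CH:5])cc1>>C[c:6]1[o:3][cH:5][c:7](-c2ccc(Br)cc2)[c:1](=[O:9])[cH:2]1`

`C[C:6](=[O:3])[CH:2]=[C:1]=[O:9].COC[C:7]#[CH:5]>>COC[c:7]1[c:1](=[O:9])[cH:2][c:6](C)[o:3][cH:5]1`

Each of the two reactions drawn here, read from left to right, is a [4+2] cycloaddition of an alpha-oxoketene with an alkyne to a 4H-pyran-4-one.

Same in both: the alpha-oxoketene `C[C:6](=[O:3])[CH:2]=[C:1]=[O:9]`. C6 is a ketone carbon carrying a methyl group and a double bond to O3. A single bond joins C6 to C2, C2 holds one hydrogen and a double bond to C1, and C1 is double-bonded to O9. The other partner is a terminal alkyne in both: C5 carries a hydrogen and is triple-bonded to C7.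

The bond changes are shared as well. Two bonds form, O3-C5 and C1-C7, and no bond breaks as drawn. Around the new ring, C6-C2 rises to a double bond, while O3-C6 and C2-C1 each drop to a single bond. C5-C7 is drawn triple in the alkyne and double in the product.

The one thing changed is the group on C7, an atom that gains a bond in the reaction. The 4-bromophenyl member has a benzene ring attached there through one ring carbon, with bromine on the opposite ring carbon. The methoxymethyl member has a methylene carbon attached there, then an ether oxygen, then a methyl group.

Each product is a six-membered ring containing one oxygen. In it, C1 is the ketone carbon bearing O9, C6 keeps its methyl group, and C7 keeps its group.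

A gap is called only where it is larger than 1.0 kcal/mol; all barriers here are electronic energies from one level, B3LYP-D3(BJ)/def2-SVP; each structure is the one optimised in the gas phase, with the solvent model added by a single-point calculation; for either member a barrier is the height above the separated molecules. For the 4-bromophenyl member the barrier in the gas phase is 16.9 kcal/mol, for the methoxymethyl member it is 14.1 kcal/mol: the two lie 2.8 kcal/mol apart, and the methoxymethyl member has the lower barrier. In a conductor-like polarizable continuum model of toluene the calculation gives 18.7 kcal/mol for the 4-bromophenyl member and 15.9 kcal/mol for the methoxymethyl member: the two lie 2.8 kcal/mol apart, and the methoxymethyl member has the lower barrier. From the gas phase to the conductor-like model of toluene the 4-bromophenyl member's barrier moves by +1.8 kcal/mol and the methoxymethyl member's by +1.8 kcal/mol; the gap, the methoxymethyl member's barrier less the 4-bromophenyl member's, stays at -2.8 kcal/mol: unchanged to the tenth. Among 301 counted pairs that 218 reactions of the class form, the same change of medium moves a barrier by 1.4 kcal/mol in the median and a pair's gap by 0.2 kcal/mol, sizes without sign; eight of ten gaps move by 0.4 kcal/mol or less; the order that is called in the gas phase, in 196 pairs, stands in the conductor-like model of toluene in 181, is turned round in none and is too close to call in 15; this pair is among those counted. With a further pair of the class in view, the estimate of the gap in the conductor-like model of toluene is the gap in the gas phase, to within 0.4 kcal/mol in eight cases of ten; against a gap's 0.2 kcal/mol, a barrier's own median move is 1.4 kcal/mol: twice as much or more; none of these numbers says how accurate the continuum model is. Here the gap moves by 0.0 kcal/mol, which is within the allowance of 0.4 kcal/mol; the order of the two holds, with the methoxymethyl member the lower in the gas phase as in the conductor-like model of toluene.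

How often such an estimate holds was counted on some computed cases of the class; for further cases it may hold less often.

B3LYP-D3(BJ)/def2-SVP puts the gas-phase barriers too low: on the same geometries ωB97M-V/def2-TZVP gives 25.0 kcal/mol for the 4-bromophenyl member and 22.8 kcal/mol for the methoxymethyl member.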